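The drawing comes first: `C(/c1c(NS(=O)(c2ccccc2)=O)cc2ccccc2c1)=C\[CH:9]=[CH:3]\C(NO)=O.[CH:7]1=[CH:1][CH:5]=[CH:8]C1>>c1cc(ccc1)S(Nc1c(cc2c(c1)cccc2)/C=C/[C@H:9]1[C@H:7]2C[C@H:8]([CH:5]=[CH:1]2)[C@@H:3]1C(NO)=O)(=O)=O`. The substrate is a long chain with a hydroxamic acid at one end. C3 carries that carbonyl group and is joined to C9 by a double bond. C9 carries a further alkene, which runs on to a naphthalene ring with a phenylsulfonyl amide beside it. The cyclopentadiene is a five-membered ring. Its double bonds are C7-C1 and C5-C8, and a methylene carbon sits between C7 and C8. In the product, C9-C7 and C3-C8 are new bonds. C3-C9, C7-C1 and C5-C8 each drop to a single bond, and C1-C5 becomes double. This is a Diels-Alder reaction.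

The forecaster had the structures, the bonds that change, the method and what was asked, but no number. The forecaster reasoned that the carbonyl group on C3 would polarize the alkene and make C9 the more electrophilic end. Electron flow from the diene should then begin at C9, with negative charge developing on C3 beside the carbonyl. The forecaster concluded that C9-C7 would run ahead of C3-C8. It reasoned that the gap should stay moderate, since the vinyl group on C9 would hinder that end and the extended conjugation would spread the acceptor orbital along the chain. The forecaster pictured a transition state with a short C9-C7 and a longer C3-C8.

The forecaster judged the hydroxamic acid a somewhat weaker acceptor than a ketone or an ester, especially with no Lewis acid present. It reasoned that a substituent at each end of the alkene should raise the barrier, and that lost conjugation with the carbonyl and vinyl groups should raise it as well. The forecaster thought cyclopentadiene highly reactive, being locked in the required shape. The forecaster argued that attraction between the partners would be partly lost at the transition state, and that this would add to the barrier.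

The neural network potential OrbMol v2 produced coordinates and energies. The potential imitates ωB97M-V with def2-TZVPD. Geometries and energies both carry a correction from a small network taught on similar steps at the potential's target DFT level. Numbers mean gas-phase electronic energy, measured from the complex of the two partners. For this pair the computation yields a 20.9 kcal/mol barrier. The blind guess of 20.0 kcal/mol for the barrier lay 0.9 kcal/mol too low. The balance of the whole step is a -23.0 kcal/mol reaction energy, from the first minimum to the last. The barrier starts from a single conformer and arrangement of the partners, and a lower one is not ruled out.

GFN2-xTB yielded the Wiberg bond orders and the charges. The two new bonds appear as C9-C7 with a bond order of 0.34 at the saddle point and C3-C8 with a bond order of 0.30. The substrate's alkene shows C3-C9 with a bond order of 1.40. The cyclopentadiene ring shows C7-C1 with a bond order of 1.45, C1-C5 with a bond order of 1.40 and C5-C8 with a bond order of 1.47.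

The optimised product has a C9-C7 separation of 1.57 Å at the product end and a C3-C8 distance of 1.55 Å at the product end of the path. Back at the saddle point, the structure has C9-C7 of length 2.15 Å at the transition state. The guess of 2.15 Å for C9-C7 turned out right to the printed digit. The other new bond appears there as a C3-C8 distance of 2.25 Å at the saddle. The forecast of 2.32 Å for C3-C8 lay 0.07 Å too long. The carbonyl group on the alkene lies under the diene (endo), and the other approach is not told here.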